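`[Cl:5][C:4][Cl:3].COC(OC)[C:8]#[C:7]C(F)(F)F`

C4 carries two chlorine atoms, Cl3 and Cl5, and nothing else. C7 and C8 are the two ends of a triple bond. C7 bears the trifluoromethyl group, and C8 bears a carbon with two methoxy groups. The reaction as drawn is `[Cl:5][C:4][Cl:3].COC(OC)[C:8]#[C:7]C(F)(F)F>>COC(OC)[C:8]1=[C:7](C(F)(F)F)[C@:4]1([Cl:5])[Cl:3]`. The step drawn here, read from left to right, is an addition of a singlet carbene to an alkyne (a cyclopropene forms). Two bonds form, C4-C8 and C4-C7. The drawn product has a three-membered ring.

What should one look for in these structures? The forecaster reasoned that the carbene should add in a single event along a path of one stage. Its empty orbital should lean toward one alkyne carbon, while its lone pair should engage the other only afterwards.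

Which bond should form ahead of the other? The forecaster reasoned that an electrophilic carbene should reach for the richer alkyne carbon. The trifluoromethyl group was expected to make C7 the poorer partner and to shield it as well, though that polarity is probably mistaken, as such a group usually leaves the far carbon, C8, the poorer in electrons. The forecaster judged C8 to be the richer carbon, since it carries the carbon with two oxygen substituents, but that reason is mistaken: those oxygens withdraw inductively and are not conjugated with the triple bond. On the forecaster's premises, C4-C8 should form before C4-C7, and C4-C7 should catch up as the ring closes.

What should the climb be like? The forecaster reasoned that this alkyne should be a sluggish partner for the carbene, and it reasoned that building the small ring should cost energy. The forecaster also argued that two new sigma bonds should replace one pi bond with a gain in energy, so the transition state should lie early on the path.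

Following the path takes two conventions. Barriers are counted from the complex of the two partners; unless something else is named they are given in electronic energy, in the gas phase, at B3LYP-D3(BJ)/def2-SVP. Bond orders are Wiberg bond orders in the IAO basis.

The bonds to follow from here are C4-C8 and C4-C7. 3% into the stretch of the path in which the bonds change, the electronic energy at B3LYP-D3(BJ)/def2-SVP in the gas phase stands at 2.1 kcal/mol above the complex of the two partners; C4-C8 is 2.55 Å long (bond order 0.07), C4-C7 is 2.93 Å long (0.07).

Where does the transition state lie? The transition state comes at 26% of the stretch of the path in which the bonds change. As to its position among the bond changes, the blind forecast that the transition state would be early holds: judged by how far the bond changes have come at the transition state, 22% on average (under 40% early, over 60% late), the transition state is early; the per cent of the stretch says where it lies on the way, which is another measure.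

How high is that point? The calculation arrives at a barrier in electronic energy above the complex of the two partners at ωB97M-V/def2-TZVP//B3LYP-D3(BJ)/def2-SVP in the gas phase that comes to 7.5 kcal/mol. The path's own energies carry a barrier in electronic energy above the complex of the two partners at B3LYP-D3(BJ)/def2-SVP in the gas phase that comes to 3.7 kcal/mol. The blind forecast of 12.0 kcal/mol for the barrier in electronic energy above the complex of the two partners at B3LYP-D3(BJ)/def2-SVP in the gas phase was 8.3 kcal/mol too high.

Do C4-C8 and C4-C7 change together or one after the other? C4-C8 is half changed at 38% of the stretch of the path in which the bonds change, and C4-C7 is half changed at 50% of that stretch. The blind forecast that C4-C8 would change before C4-C7 along the path has the numbers leaning its way: they put C4-C8 ahead, though not by enough on every measure for a firm call. Regarding the profile of the bond changes, the forecast that the path would run in one stage holds: along the path the bonds change in one stage.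

Further along, the atoms to look at are again C4, C7 and C8. 74% into the stretch of the path in which the bonds change, the electronic energy at B3LYP-D3(BJ)/def2-SVP in the gas phase stands at 19.5 kcal/mol below the complex of the two partners; C4-C8 is 1.48 Å long (bond order 1.01), C4-C7 is 2.12 Å long (0.64).

The point at 74% of that stretch is not the path's end: its energy stands 46.7 kcal/mol above the minimum at the product end of the path. The step has a reaction energy of -66.2 kcal/mol in electronic energy between the minima at the two ends of the path at B3LYP-D3(BJ)/def2-SVP in the gas phase.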